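Take the step `C[C@H:8]([C:3](C(F)(F)F)=[O:7])[Si:5](C)(C)C>>C/[CH:8]=[C:3](\C(F)(F)F)[O:7][Si:5](C)(C)C` and look at which groups sit on or next to the reacting atoms. What does C8 carry? A methyl group, a hydrogen, the silicon Si5 and the carbonyl carbon C3: four different partners, and the drawing gives this centre a defined configuration. What does C3 carry? You find the carbonyl oxygen O7, a trifluoromethyl group and C8. Si5 has three methyl groups besides its bond to C8. The reactant is a ketone with a trifluoromethyl group on one side of the carbonyl and, on the other, a carbon bearing a trimethylsilyl group. As drawn, from left to right, this step is a 1,3-shift of a silyl group from carbon to oxygen.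

Now trace the chain Si5, C8, C3, O7. You have silicon at one end and oxygen at the other, with three bonds between them. Which bonds change? Si5-O7 forms and Si5-C8 breaks. C8-C3 rises to a double bond, and C3-O7 drops to a single bond. What is new in the product `C/[CH:8]=[C:3](/[O:7][Si:5](C)(C)C)C(F)(F)F`? It is a silyl enol ether: a carbon-carbon double bond joins C8 and C3, and O7 on C3 now carries the trimethylsilyl group. C8 bears its methyl group and hydrogen, and that methyl group is drawn on the same side of the double bond as the trifluoromethyl group on C3. The defined centre of the reactant at C8 is gone.

Barriers from the reactant at its lowest located minimum, in electronic energy, in the gas phase, on geometries optimised at B3LYP-D3(BJ)/def2-SVP. From B3LYP/def2-SVP to B3LYP-D3(BJ)/def2-SVP this step's barrier goes from 33.4 kcal/mol to 34.5 kcal/mol: by +1.1 kcal/mol. Of its class 118 steps are computed alike: for them that move has a median of +1.0 kcal/mol, and eight of ten lie between -0.1 kcal/mol and +1.7 kcal/mol: this step lies inside that span. In eight of ten or more of these steps the class's median, added to the barrier at B3LYP/def2-SVP, gave the barrier at B3LYP-D3(BJ)/def2-SVP to within 1.1 kcal/mol: on a next step of the class computed alike allow for that much. For this step the sum is 34.4 kcal/mol and the barrier at B3LYP-D3(BJ)/def2-SVP 34.5 kcal/mol: 0.1 kcal/mol apart, within the allowance; taken as it is, the barrier at B3LYP/def2-SVP misses that at B3LYP-D3(BJ)/def2-SVP by 1.1 kcal/mol; this step is itself among the 118 steps counted.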